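I start from the reaction as drawn: `C/[CH:8]=[N:4]/[CH:2](C)[C:5](=O)O>>C[C-:8]=[N+:4]=[CH:2]C.O=[CH:5]O`. Which atom of the carboxylic acid group carries the change in charge on the way up?

I read the reactant `C/[CH:8]=[N:4]/[CH:2](C)[C:5](=O)O` as an imine. The imine carbon C8 holds a methyl group and H8. The nitrogen N4 is joined to C2, and C2 holds a methyl group and the carboxylic acid group through C5. I see two products. One is `C[C-:8]=[N+:4]=[CH:2]C`, drawn with a formal negative charge on C8 and a formal positive charge on N4. The other is formic acid, `O=[CH:5]O`. I commit to the bond list. C2-C5 breaks. C8-H8 breaks. C5-H8 forms. I keep in mind for the numbers on the product side that at the product end of the path the product molecules lie side by side in one complex.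

In the order reactant end of the path, transition state, product end, the bonds that change have these Wiberg orders (IAO basis, at B3LYP-D3(BJ)/def2-SVP): C5-H8 0.00, 0.60, 0.89; C8-H8 0.92, 0.32, 0.00; C2-C5 0.92, 0.34, 0.00; C2-N4 1.00, 1.30, 1.67.

H8 travels from the imine carbon to the carbon of the acid group. In the calculation, the synchronicity at the transition state is 0.98: it is counted only over the bonds that form or break (C5-H8, C8-H8 and C2-C5), not over those that only change their order, and 1 would mean that all of them have gone through the same share of their change in bond order. The C2-N4 bond is drawn single in the reactant and double in the product, and I leave it at that.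

Reactant end of the path, transition state, product end: in that order, the named atoms' IAO charges, at B3LYP-D3(BJ)/def2-SVP, in e: C8 0.07, 0.05, -0.06; H8 0.10, 0.07, 0.06; C5 0.52, 0.36, 0.41; C2 -0.06, -0.06, -0.06; N4 -0.28, -0.12, -0.01.

I return to my question about the acid group. C5 is its carbonyl carbon, bonded to two oxygen atoms and to C2 in the reactant, and among the named atoms C5 has become more negative by 0.16 e on the way to the transition state, more than any other. I turn to the imine nitrogen. N4 sits between C8 and C2, doubly bonded to C8 in the reactant and drawn with the formal positive charge in the product, and among the named atoms N4 has become more positive by 0.16 e on the way to the transition state, more than any other. Over the five named atoms from C8 to C5, about half of the shift in charge on the named atoms is done by the transition state.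

I finish with the climb to the point where H8 sits between C8 and C5. For it the calculation gives a barrier of 79.9 kcal/mol in electronic energy above the minimum at the reactant end of the path at ωB97M-V/def2-TZVP//B3LYP-D3(BJ)/def2-SVP in the gas phase.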